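Start with what you can read off the drawing. Here is the ketone of the first member, `CCC[C:7](C1CC1)=[O:1]`: its carbonyl carbon C7 carries a propyl group and a cyclopropyl group, and O1 is double-bonded to it. Its partner is ethanol, `C[CH2:9][OH:6]`, where C9 carries a methyl group, O6 and H9. The whole step is drawn as `C[CH2:9][OH:6].CCC[C:7](C1CC1)=[O:1]>>C[CH:9]=[O:6].CCC[C@@H:7](C1CC1)[OH:1]`. What has to happen? H9-C7 and H6-O1 form, H9-C9 and O6-H6 break, C9-O6 rises to a double bond and C7-O1 drops to a single bond.

Now make the one change: the propyl group becomes a 2-chlorophenyl group, giving `Clc1ccccc1[C:7](C1CC1)=[O:1]`. The new group sits directly on C7, an atom that gains a bond.

What would you guess from the structures alone? The forecaster reasoned that the willingness of C7 to accept hydride would set the barrier. It expected the propyl group to push electron density toward the carbonyl and make C7 less electrophilic. It argued that the aryl ring could spread the developing negative charge and that the ortho chlorine would withdraw electrons. The forecaster concluded that the 2-chlorophenyl member would have the lower barrier, and it also guessed the size of the gap.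

The setting, unless another is named: electronic energy, ωB97M-V/def2-TZVP//B3LYP-D3(BJ)/def2-SVP, the gas phase, with a barrier measured from the separated molecules. The blind forecast that the 2-chlorophenyl member would have the lower barrier holds: the barrier in electronic energy above the separated molecules at ωB97M-V/def2-TZVP//B3LYP-D3(BJ)/def2-SVP in the gas phase for the 2-chlorophenyl member, 27.3 kcal/mol, is lower than that for the propyl member, 31.1 kcal/mol. As for the size of the gap, the blind forecast of 2.5 kcal/mol for the gap by which the 2-chlorophenyl member would lie below the other, both barriers taken in electronic energy above the separated molecules at ωB97M-V/def2-TZVP//B3LYP-D3(BJ)/def2-SVP in the gas phase, came out 1.3 kcal/mol too small, which counts as a hit. How wide is it in the calculation? There, the barrier in electronic energy above the separated molecules at ωB97M-V/def2-TZVP//B3LYP-D3(BJ)/def2-SVP in the gas phase of the propyl member lies 3.8 kcal/mol above that of the 2-chlorophenyl member.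

Now you can open up the transition states. By bond order is meant the Wiberg bond order in the IAO basis, by charge the IAO charge, at B3LYP-D3(BJ)/def2-SVP. Begin at the changed carbon, with the hydrogen H9 that travels from C9 to C7. At the transition state of the propyl member, H9-C9 and H9-C7 are about equally far along. What about H6, the hydrogen on its way from O6 to O1? At the transition state of the propyl member, H6-O1 and O6-H6 are about equally far along. Turn to the chlorinated ketone and take all four bonds at once: H9-C7, H6-O1, H9-C9 and O6-H6 are about equally far along at the transition state of the 2-chlorophenyl member. Where on the path do the two saddle points sit? The transition state is central in both members. Set the members side by side, atom by atom, and you find that the two members are about the same in the share of its change in bond order that H9-C7 has made, the share of its change in bond order that H6-O1 has made, the share of its change in bond order that H9-C9 has made, the share of its change in bond order that O6-H6 has made, the charge on H9, the charge on C9, the charge on O6, the charge on H6, the charge on C7 and the charge on O1, all at the transition state.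

Where does the step end? The reaction energy in electronic energy between the separate, relaxed molecules of the two sides at ωB97M-V/def2-TZVP//B3LYP-D3(BJ)/def2-SVP in the gas phase for the 2-chlorophenyl member, 3.3 kcal/mol, is lower than that for the propyl member, 5.6 kcal/mol. And how far does the effect hang on the level? The barrier in electronic energy above the separated molecules at B3LYP-D3(BJ)/def2-SVP in the gas phase for the 2-chlorophenyl member, 17.8 kcal/mol, is lower than that for the propyl member, 22.4 kcal/mol.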